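What the forecaster had in view was the drawn step and the list of bonds that change; every number of the calculation lay outside its view. The step is drawn as `CC(C)C[c:11]1[n:5][n:10][cH:2][n:7][n:9]1.CO[C:3]#[CH:6]>>CO[C:3]1=[CH:6][C@@:11]2(CC(C)C)[N:5]=[N:10][C@@H:2]1[N:7]=[N:9]2`. As drawn, from left to right, this step is a Diels-Alder reaction of an azine with an alkyne. Partner A is `CC(C)C[c:11]1[n:5][n:10][cH:2][n:7][n:9]1`, which bears C2, N5, N7, N9, N10 and C11, and partner B is `[CH:6]#[C:3]OC`, which bears C3 and C6. Partner A is a six-membered ring of four nitrogen atoms and two carbon atoms, in which C11 carries the isobutyl group and C2 carries a hydrogen. Partner B has its methoxy group on C3, and C6 is the terminal carbon. Two bonds form, C11-C6 and C2-C3. In the drawn product, N5-N10 and N9-N7 stand as double bonds, and so does C6-C3.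

From these structures the forecaster reasoned that the four ring nitrogens make the ring electron-poor. It reasoned that the methoxy group on C3 makes the alkyne electron-rich. The forecaster expected electron density to gather on C6. It thought that C11-C6 should be the more advanced of the two new bonds at the transition state. The isobutyl group on C11 was thought to keep that bond from becoming very short. C2-C3 would then stand at a clearly greater length. A ring with one alkyl group should be only moderately activated. The methoxy alkyne should be a good partner, but its linear shape should cost some distortion on bending toward the ring. From these points the forecaster inferred one value for the barrier above the weakly bound complex. The forecaster pictured long bonds, a partly bent alkyne and a ring that had begun to pucker. The forecaster concluded that the transition state would be central.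

Now the calculation. The level is B3LYP-D3(BJ)/def2-SVP in the gas phase, the energies are given in electronic energy and a barrier is counted from the complex of the two partners, unless something else is named. Along the path the bonds change in one stage. The energy of the saddle point comes first, and single-point energies on the optimised structures open the account. One of them is a barrier of 18.6 kcal/mol at B3LYP-D3(BJ)/6-31G(d)//B3LYP-D3(BJ)/def2-SVP in the gas phase, in electronic energy, above the complex of the two partners. A larger basis set gives a barrier of 21.3 kcal/mol at B3LYP-D3(BJ)/def2-TZVP//B3LYP-D3(BJ)/def2-SVP in the gas phase, in electronic energy, above the complex of the two partners. A different functional gives a barrier of 20.1 kcal/mol at M06-2X/6-31G(d)//B3LYP-D3(BJ)/def2-SVP in the gas phase, in electronic energy, above the complex of the two partners. On the optimised structures themselves, the calculation has a barrier of 20.1 kcal/mol at B3LYP-D3(BJ)/def2-SVP in the gas phase, in electronic energy, above the complex of the two partners. The blind forecast of 20.0 kcal/mol for the barrier in electronic energy above the complex of the two partners at B3LYP-D3(BJ)/def2-SVP in the gas phase turned out 0.1 kcal/mol too low, which counts as a hit. Beyond the saddle point the path runs on to the product, and for the whole step the computed figure is a reaction energy of -39.6 kcal/mol at B3LYP-D3(BJ)/def2-SVP in the gas phase, in electronic energy, between the minima at the two ends of the path.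

The cost of reaching the saddle point divides between the two partners. The electronic distortion energy of partner B at B3LYP-D3(BJ)/def2-SVP in the gas phase, 11.1 kcal/mol, is smaller than that of partner A, 16.7 kcal/mol. Against that cost stands an electronic interaction energy of -15.0 kcal/mol between the two distorted partners at the transition state at B3LYP-D3(BJ)/def2-SVP in the gas phase. The frontier orbitals of the two partners can be set side by side as well. The gap from the HOMO of partner A to the LUMO of partner B at B3LYP-D3(BJ)/def2-SVP, 7.8 eV, is larger than the gap from the HOMO of partner B to the LUMO of partner A at B3LYP-D3(BJ)/def2-SVP, 3.6 eV.

The geometry of the saddle point is the next question. Its optimised structure has C11-C6 measuring 2.22 Å at the transition state. The forecast of 2.18 Å for C11-C6 turned out 0.04 Å too short, which counts as a hit. The second new bond appears in the same structure with C2-C3 measuring 2.17 Å. The forecast of 2.55 Å for C2-C3 turned out 0.38 Å too long. At the end of the path the two bonds stand as C11-C6 measuring 1.50 Å at the product end of the path and C2-C3 measuring 1.49 Å.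

For the progress of the bonds, by bond order is meant the Wiberg bond order in the IAO basis, by charge the IAO charge. The saddle point carries a bond order of 0.30 for C11-C6 at the transition state and a bond order of 0.29 for C2-C3. Inside the ring, the two nitrogen pairs show a bond order of 1.59 for N9-N7 and a bond order of 1.58 for N5-N10. C2-C3 and C11-C6 are about equally far along at the transition state. On average the two forming bonds stand at 29% of their change in bond order at the transition state. The blind forecast that the transition state would be central does not hold: this is an early transition state.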